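What has to happen to the atoms in `C[SiH:3](C)[CH2:2][C:7](c1ccc(C#N)cc1)=[O:9]>>C[SiH:3](C)[O:9][C:7](c1ccc(C#N)cc1)=[CH2:2]`, and how high is the barrier on the way?

One bond has to be made, Si3-O9, and one has to be broken, Si3-C2. As drawn, from left to right, this step is a 1,3-shift of a silyl group from carbon to oxygen.

Take the reactant first, `C[SiH:3](C)[CH2:2][C:7](=[O:9])c1ccc(C#N)cc1`. It is a ketone, and C7 is its carbonyl carbon. C7 carries a double bond to O9, a single bond to the methylene carbon C2, and a single bond to a benzene ring. That ring bears a cyano group para to the position that holds C7. C2 carries two hydrogens and stands between C7 and the silicon. Si3 has four substituents: two methyl groups, one hydrogen and C2. O9 is bonded to C7 alone, and the chain Si3, C2, C7, O9 places the silicon and the oxygen at its two ends.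

The three atoms C2, C7 and O9 are the frame of the shift: the silyl group sits on C2 at one end of this frame in the reactant and on O9 at the other end in the product. The product, `[CH2:2]=[C:7]([O:9][SiH:3](C)C)c1ccc(C#N)cc1`, is a silyl enol ether and an isomer of the reactant. New in it are the Si3-O9 bond and the double bond between C2 and C7, with C2 now a methylene end bearing its two hydrogens, with the C7-O9 double bond now a single bond, and with O9 as the link between C7 and the silicon. C7 keeps its three neighbours: C2, O9 and the benzene ring. The two methyl groups and the hydrogen stay on Si3, and the cyano group stays on the ring.

Counted from the reactant at its lowest located minimum; in this class one molecule passes through the saddle point; all at B3LYP-D3(BJ)/def2-SVP in the gas phase, the geometries and harmonic frequencies too. Added here is the change in zero-point energy, the energy that a molecule's vibrations keep even at absolute zero. In electronic energy 33.7 kcal/mol, with zero-point energy 32.7 kcal/mol: this reaction's correction comes to -1.0 kcal/mol. 135 reactions of the class are counted: their median correction is -1.0 kcal/mol, and four of five run from -1.2 kcal/mol to -0.8 kcal/mol. Taking 1.0 kcal/mol off the electronic barrier of each of these reactions gave the one with zero-point energy to within 0.2 kcal/mol in at least four cases in five: the margin to keep. 33.7 kcal/mol less 1.0 kcal/mol leaves 32.7 kcal/mol; computed: 32.7 kcal/mol; the gap, 0.0 kcal/mol, lies inside the margin.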